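`CCC[C:7]1=[C:3](C(F)(F)F)[C@H:4]2CC[C@@H:2]1[C:9]2=[O:8]>>CCC[C:7]1=[CH:2]CC[CH:4]=[C:3]1C(F)(F)F.[C-:9]#[O+:8]`

`CC(=O)O[C:7]1=[C:3](C(F)(F)F)[C@@H:4]2CC[C@H:2]1[C:9]2=[O:8]>>CC(=O)O[C:7]1=[CH:2]CC[CH:4]=[C:3]1C(F)(F)F.[C-:9]#[O+:8]`

The two reactions drawn here belong to one class: read from left to right, each is a cheletropic loss of carbon monoxide from a cyclic ketone to a diene.

The single change between the two structures lies at C7: the propyl member carries a propyl group there, and the acetoxy member carries an acetoxy group, joined to C7 through its ester oxygen. Each reactant is a bridged bicyclic ketone. Its bridgehead carbons, C2 and C4, are linked by three bridges: the carbonyl carbon C9, which bears O8; a chain of two methylene groups; and the alkene carbons C7 and C3, with C7 bonded to C2 and C3 bonded to C4. C3 bears a trifluoromethyl group. In both reactions two bonds break, C4-C9 and C2-C9, and the drawing shows no new connection between atoms. The double bonds are redrawn in the same step: C3-C7 drops to a single bond, C4-C3 and C7-C2 each rise to a double bond, and C9-O8 rises to a triple bond. The varied group stands on neither end of a breaking bond. Its carbon-bearing or oxygen-bearing ring atom, C7, is directly bonded to C2, which loses its bond to C9, and C7 is an end of both C3-C7 and C7-C2. The products are carbon monoxide, made up of C9 and O8, and a cyclohexadiene whose diene runs over C2, C7, C3 and C4, with the varied group on C7, the trifluoromethyl group on C3, and the two methylene groups as the remaining ring atoms.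

All barriers here are electronic energies from one level, B3LYP-D3(BJ)/def2-SVP; a barrier means, for both members, the height above the reactant at its lowest located minimum; at 1.0 kcal/mol or less a gap counts as too close to call; each structure is the one optimised in the gas phase, with the solvent model added by a single-point calculation.

In the gas phase the calculation gives 35.7 kcal/mol for the propyl member and 34.5 kcal/mol for the acetoxy member: the two lie 1.2 kcal/mol apart, and the acetoxy member has the lower barrier.

In a conductor-like polarizable continuum model of acetonitrile the barrier is 37.5 kcal/mol for the propyl member and 35.3 kcal/mol for the acetoxy member; the acetoxy member's is the lower by 2.2 kcal/mol.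

The change from the gas phase to the conductor-like model of acetonitrile moves the propyl member's barrier by +1.8 kcal/mol and the acetoxy member's by +0.8 kcal/mol; the gap between the two, counted as the acetoxy member's barrier less the propyl member's, changes from -1.2 kcal/mol to -2.2 kcal/mol, by 1.0 kcal/mol.

For the 320 pairs counted in this class, which 264 reactions make up, the sizes of the moves have these medians: 2.0 kcal/mol for a barrier, 0.3 kcal/mol for a gap; for eight of ten gaps the move is 0.6 kcal/mol or less; among the 131 pairs with a called gap in the gas phase the order is the same in the conductor-like model of acetonitrile for 116, the other way round for none and too close to call for 15; the count takes in this pair too.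

Where a further pair of the class comes in, what the gap is in the gas phase serves as the estimate in the conductor-like model of acetonitrile, and eight of ten stay within 0.6 kcal/mol of that; a single barrier is another matter: its median move, 2.0 kcal/mol, is at least twice the gap's, 0.3 kcal/mol; none of these numbers says how accurate the continuum model is.

This pair's own move of the gap, 1.0 kcal/mol, lies beyond the 0.6 kcal/mol that covers eight cases of ten; the order of the two holds, with the acetoxy member the lower in the gas phase as in the conductor-like model of acetonitrile.

How often such an estimate holds was counted on some computed cases of the class; for further cases it may hold less often.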